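Given `COc1cccc([C@@:7]2(C)[CH2:6][C:4](=O)[N:3]2C)c1>>COc1cccc([C:7](C)=[CH2:6])c1.C[N:3]=[C:4]=O`, what has to happen at C6-C4, C7-N3, C6-C7 and N3-C4, and what barrier does the step carry?

The step drawn here, read from left to right, is a [2+2] cycloreversion of a beta-lactam to an alkene and an isocyanate.

The step has to break two bonds, C6-C4 and C7-N3, and it joins no atoms that were apart. The reactant is a single molecule built on a ring of four atoms, which runs from C7 through C6, C4 and N3 back to C7. C7 is a quaternary stereocentre: besides its two ring neighbours, C6 and N3, it carries a methyl group and a phenyl ring with a methoxy group in the meta position. C6 is a methylene carbon with two hydrogens. C4 is the carbonyl carbon of the amide, double-bonded to its oxygen and bound to C6 and N3. N3 is the amide nitrogen, and it carries a methyl group. The two bonds to be cut share no atom and stand opposite each other in the ring. Each of the other two ring bonds, C6-C7 and N3-C4, rises to a double bond. The new alkene has C6 as a methylene end, and C7, now with three neighbours, bears the methyl group and the aryl ring and is no stereocentre. The new isocyanate has C4 double-bonded to both N3 and its oxygen, and N3 bears the methyl group.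

The class here is one where one molecule passes through the saddle point; the barriers stand above the reactant at its lowest located minimum, and B3LYP-D3(BJ)/def2-SVP supplied energies, geometries and harmonic frequencies, for an ideal gas at 298.15 K and 1 atm. To the electronic barrier are added the changes in zero-point energy and thermal enthalpy and the entropy term, which is minus the temperature times the change in entropy. This step shows 46.2 kcal/mol as electronic barrier and 44.0 kcal/mol in free energy, hence a correction of -2.2 kcal/mol. In the 46 steps counted for this class the median correction is -3.9 kcal/mol, four in five from -4.8 kcal/mol to -2.3 kcal/mol; this step's correction lies over that range. Take 3.9 kcal/mol off a further step's electronic barrier to estimate its barrier in free energy; of the class's counted steps at least four in five lay within the margin, 1.6 kcal/mol. For this step the median correction gives 42.3 kcal/mol, the computed barrier 44.0 kcal/mol: a gap of 1.7 kcal/mol, outside the margin.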